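The forecaster's first thought on seeing the structures was that nothing in them would make this step easy. The step is drawn as `C=[C:8](O[C:9](=O)[NH2:4])[C:1](=O)O>>C=[C:8]1O[C:9]1=O.O=[C:1](O)[NH2:4]`. Two bonds form, C9-C8 and C1-N4, and two break, C1-C8 and C9-N4. C1 is the carboxyl carbon on C8, and C9 is the carbonyl carbon that stands between the oxygen on C8 and the nitrogen N4. A three-membered ring closes through C8, that oxygen and C9, while C1 leaves with its two oxygens and takes N4 with it. At the transition state the reacting atoms form a ring of four atoms.

The forecaster reasoned that conjugation of N4 with its carbonyl would make C9-N4 costly to break. The forecaster judged that C1-C8 would be short and strong. Forming C9-C8 should pull C9 out of planarity into the small ring. The four-center arrangement should force bad angles at every corner, with no lone pair or p orbital placed to help, though on this last point the forecaster was probably mistaken, since the lone pair of N4 can reach the C1 carbonyl. The forecaster expected the products to be much less stable than the reactant. The forecaster concluded that the transition state would be late and that both breaking bonds would be well stretched. The forecaster expected all of these costs to enter the barrier.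

Take the bond between the carboxyl carbon and the alkene carbon. The optimised structures have C1-C8 at 1.50 Å at the reactant end of the path and C1-C8 at 2.13 Å at the transition state. The forecast of 2.10 Å for C1-C8 was 0.03 Å too short, which counts as a hit. On the nitrogen side of the ring, the path has C9-N4 at 1.36 Å at the reactant end of the path and C9-N4 at 1.58 Å at the transition state. The forecast of 1.90 Å for C9-N4 was 0.32 Å too long. Of the bonds that form, the calculation has C9-C8 at 1.74 Å and C9-C8 at 1.40 Å at the product end of the path. The partner bond comes as C1-N4 at 1.53 Å at the transition state and C1-N4 at 1.35 Å at the product end of the path.

The energies are the next question. The level is ωB97M-V/def2-TZVP//B3LYP-D3(BJ)/def2-SVP in the gas phase and the energies are given in electronic energy, unless something else is named; a barrier is counted from the minimum at the reactant end of the path. The step as a whole comes with a reaction energy in electronic energy between the minima at the two ends of the path at ωB97M-V/def2-TZVP//B3LYP-D3(BJ)/def2-SVP in the gas phase that comes to 37.8 kcal/mol. As for the climb itself, the barrier in electronic energy above the minimum at the reactant end of the path in the gas phase, always with the saddle point and the minima on both sides as optimised at B3LYP-D3(BJ)/def2-SVP, comes to 98.9 kcal/mol at B3LYP-D3(BJ)/def2-SVP, 98.5 kcal/mol at M06-2X/def2-TZVP and 98.0 kcal/mol at ωB97M-V/def2-TZVP. The blind forecast of 75.0 kcal/mol for the barrier in electronic energy above the minimum at the reactant end of the path at ωB97M-V/def2-TZVP//B3LYP-D3(BJ)/def2-SVP in the gas phase was 23.0 kcal/mol too low.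

What kind of saddle point stands at the top? The optimised structure has a single imaginary frequency of 595i cm-1. C1-C8 makes up 50% of the stretching of the four forming and breaking bonds in the imaginary mode, and C9-C8 makes up 40% of the stretching of the four forming and breaking bonds in the imaginary mode. Charges are IAO charges and bond orders are Wiberg bond orders in the IAO basis, at B3LYP-D3(BJ)/def2-SVP. The breaking bonds appear as C1-C8 with a bond order of 0.29 at the transition state and C9-N4 with a bond order of 0.73. The forming bonds appear as C9-C8 with a bond order of 0.44 and C1-N4 with a bond order of 0.79. The charges on the alkene carbon are a charge of 0.13 e on C8 at the reactant end of the path and a charge of -0.02 e on C8 at the transition state. Those on the nitrogen are a charge of -0.49 e on N4 at the reactant end of the path and a charge of -0.30 e on N4 at the transition state.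

How far has each bond come at the top of the climb? C1-C8 has covered 70% of the way to its product bond order, and C1-N4 has covered 64% of the way to its product bond order. C9-C8 has covered 43% of the way to its product bond order, and C9-N4 has covered 40% of the way to its product bond order. Along the path the bonds change in one stage. On average the four forming and breaking bonds stand at 54% of their change in bond order at the transition state. The blind forecast that the transition state would be late does not hold: the transition state is central.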